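The labelled reaction `N#CC[C:9]#[N+:4][S-:5].C[C:2](c1cccnc1)=[CH2:1]>>C[C@:2]1(c2cccnc2)[C:9](CC#N)=[N:4][S:5][CH2:1]1` puts a cyanomethyl group on C9 and, on C2, a methyl group and a six-membered ring of five carbons and one nitrogen, joined through the ring carbon meta to its nitrogen, while C1 is an unsubstituted methylene end. In `N#CC[C:9]#[N+:4][S-:5]` the three reacting atoms form a chain: C9 is drawn with a triple bond to N4, N4 bears a formal positive charge, and S5, the terminal atom, bears a formal negative charge. The cyanomethyl group is the one other neighbour of C9. In `[CH2:1]=[C:2](C)c1cccnc1` the reacting unit is the double bond C2-C1, which stands outside the six-membered ring. The two termini of the chain are C9 and S5, and the two ends of the double bond are C2 and C1. These four atoms are the sites of the new connections. The drawn product gives the pairing: C9 bonds to the substituted carbon C2, and S5 bonds to the methylene end C1. Two bonds form in the step, C9-C2 and S5-C1. The product `C[C@@:2]1(c2cccnc2)[CH2:1][S:5][N:4]=[C:9]1CC#N` contains a five-membered ring of three carbons, one nitrogen and one sulfur, and it carries no formal charges. In that ring the nitrogen keeps its single bond to sulfur. C2 ends with four carbon neighbours, namely the methyl carbon, the carbon of the six-membered ring, C1 and C9, and the product is drawn with one configuration at this centre. C1 carries two hydrogens in reactant and product alike. The cyano group and the six-membered ring hold none of the changing bonds. How high is the saddle point that links the two partners to this product?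

Each number in a solvent rests on single points at the gas-phase geometries, in electronic energy at B3LYP-D3(BJ)/def2-SVP, and is set against the gas phase; the barrier is counted from the complex of the two partners; up to 0.5 kcal/mol counts as about the same. For this step the calculation gives a barrier of 13.2 kcal/mol in the gas phase. The conductor-like model lowers the barrier by 0.7 kcal/mol in acetonitrile and lowers it by 0.4 kcal/mol in toluene: the second counts as about the same as in the gas phase. SMD lowers the barrier by 0.7 kcal/mol in acetonitrile and raises it by 0.4 kcal/mol in toluene: the second counts as about the same as in the gas phase. Between the conductor-like model and SMD the barrier differs most for toluene: by 0.8 kcal/mol, SMD's being the higher. By charge is meant the IAO charge. The labelled atoms are, as drawn, C9, N4 and S5 of the chain and C2 and C1 of the double bond: C9-C2 and S5-C1 form as new bonds, C2-C1 drops to a single bond, and C9-N4, drawn as a triple bond in the reactant, stands as a double bond in the product. At the transition state the labelled atoms bear about as much charge, signs aside, as at the reactant end of the path. Of every 100 steps computed alike whose labelled atoms bear about as much charge, signs aside, at the transition state, acetonitrile in the conductor-like model lowers the barrier in 51, leaves it about the same in 33 and raises it in 16: this step is one of the 51 with the lower barrier; in SMD acetonitrile lowers this step's barrier.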